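The reactant `[H]/[N:8]=[C:9](/C)[O:7][CH:6]1C[CH2:2]1` is an imidate. C9 carries a methyl group, the imine nitrogen N8 with its one hydrogen, and the oxygen O7. O7 is joined to C6, a carbon of a three-membered carbon ring, and the neighbouring ring carbon C2 bears the hydrogen H2. The products are `C[C:9]([NH2:8])=[O:7]` and `[CH:6]1=[CH:2]C1`. Reading one side against the other, N8-H2 forms, C2-H2 breaks and O7-C6 breaks. C6-C2 rises to a double bond inside the small ring, C9-O7 rises to a double bond, and C9-N8 drops to a single bond. The atoms N8, C9, O7, C6, C2 and H2 make up a ring of six at the transition state.

From the structures one would expect a cyclic thermal elimination that passes a single saddle point. The forecaster reasoned that the hydrogen on a three-membered ring is held unusually tightly and that building a double bond inside that ring would be costly. It reasoned that the nitrogen should accept the hydrogen readily and that the oxygen should profit from becoming part of an amide, which would soften the cost. The forecaster thought that a cation on C6 would be very unfavourable, so the hydrogen transfer to N8 was expected to run ahead of the cleavage at O7. The forecaster judged that a strongly uphill reaction should have a late transition state.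

Two conventions are needed for the walk along the path. On the energies: unless something else is named, an energy here is an electronic energy at B3LYP-D3(BJ)/def2-SVP in the gas phase, and a barrier is counted from the minimum at the reactant end of the path. On the bonds: the bond orders are of Wiberg's kind, in the IAO basis.

Near the reactant end the thing to look at is the distance from H2 to the nitrogen and the state of the bond from the oxygen to the ring: at 3% of the stretch of the path in which the bonds change the electronic energy at B3LYP-D3(BJ)/def2-SVP in the gas phase is 19.9 kcal/mol above the minimum at the reactant end of the path, with N8-H2 at 1.99 Å (bond order 0.03), C2-H2 at 1.09 Å (0.91), O7-C6 at 1.58 Å (0.86). What comes next is the top of the profile and its place on the path. The calculation gives a 61.5 kcal/mol barrier in electronic energy above the minimum at the reactant end of the path at B3LYP-D3(BJ)/def2-SVP in the gas phase, and with the second method on the same geometry it gives a 66.2 kcal/mol barrier in electronic energy above the minimum at the reactant end of the path at ωB97M-V/def2-TZVP//B3LYP-D3(BJ)/def2-SVP in the gas phase. Against the estimate made from the structures, the blind forecast of 58.0 kcal/mol for the barrier in electronic energy above the minimum at the reactant end of the path at B3LYP-D3(BJ)/def2-SVP in the gas phase came out 3.5 kcal/mol too low. As for the location of the saddle point, the transition state lies at 60% of the stretch of the path in which the bonds change. On its character: the blind forecast that the transition state would be late does not hold: judged by how far the bond changes have come, the transition state is central.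

How do the three bonds that form or break as drawn share the path? For the bond from oxygen to the ring, O7-C6 reaches half of its change at 52% of the stretch of the path in which the bonds change. For the two bonds to H2, C2-H2 reaches half of its change at 58% of that stretch, and N8-H2 reaches half of its change at 60% of that stretch. On the sequence: the blind forecast that N8-H2 would change before O7-C6 along the path has the numbers leaning against it: they put O7-C6 ahead, though not by enough on every measure for a firm call.

Beyond the saddle point the hydrogen and the two fragments are worth a look once again: at 76% of the stretch of the path in which the bonds change the electronic energy at B3LYP-D3(BJ)/def2-SVP in the gas phase is 55.8 kcal/mol above the minimum at the reactant end of the path, with N8-H2 at 1.08 Å (bond order 0.76), C2-H2 at 1.76 Å (0.13), O7-C6 at 2.09 Å (0.17). On the number of stages: the blind forecast that the path would run in one stage holds: the path runs in one stage.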